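`FC(F)[C:8]#[N+:9][S-:1].C[C:7](C)=[CH:3]CC#N>>C[C:7]1(C)[C:8](C(F)F)=[N:9][S:1][C@H:3]1CC#N`

`FC(F)[C:8]#[N+:9][S-:1].C[C:7](C)=[CH:3]c1ncco1>>C[C:7]1(C)[C:8](C(F)F)=[N:9][S:1][C@@H:3]1c1ncco1`

One class holds both reactions shown: taken from left to right as drawn, either one is a 1,3-dipolar cycloaddition of a nitrile sulfide to an alkene.

Same in the cyanomethyl member and the oxazol-2-yl member: the nitrile sulfide on the left-hand side, with a difluoromethyl group on C8, a triple bond from C8 to N9, and S1 on N9, drawn with a formal plus on N9 and a formal minus on S1. Also the same: the alkene on the left-hand side, with two methyl groups on C7, a double bond from C7 to C3, and one hydrogen on C3.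

Right-hand side of each member: one molecule, built around a five-membered ring. Going round it: S1, C3, C7, C8, N9, and back to S1. New bonds: C8-C7 forms and S1-C3 forms. As drawn, no bond breaks outright. C7-C3 drops to a single bond. C8-N9 is a triple bond on the left and a double bond on the right. The formal charges on N9 and S1 are gone on the right.

The one change is the group on C3. In the cyanomethyl member it is a methylene carbon carrying a cyano group. In the oxazol-2-yl member it is a five-membered ring of three carbons, one nitrogen and one oxygen, attached through the carbon between the nitrogen and the oxygen. On both sides of each reaction this group sits directly on C3, an atom whose bonds change. On the right, C3 is the ring carbon bonded to S1 and C7.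

The same structures, those optimised at B3LYP-D3(BJ)/def2-SVP, are used at both levels; what is compared throughout is the electronic reaction energy in the gas phase; one definition serves both members: right-hand side less left-hand side, taken between the separate, relaxed molecules of the two sides; two reaction energies within 1.0 kcal/mol of each other are too close to call; otherwise the more negative one is named as the lower.

Taken at B3LYP/def2-SVP, the reaction energy is -39.9 kcal/mol in the cyanomethyl member's case and -35.0 kcal/mol in the oxazol-2-yl member's, so that the cyanomethyl member lies 4.9 kcal/mol lower.

The cyanomethyl member has a reaction energy of -51.7 kcal/mol at B3LYP-D3(BJ)/def2-SVP, the oxazol-2-yl member one of -46.5 kcal/mol: a difference of 5.2 kcal/mol, and the cyanomethyl member lies lower.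

The difference, the oxazol-2-yl member's reaction energy less the cyanomethyl member's, is what a formal exchange would cost or give: the oxazol-2-yl member's reaction forwards together with the cyanomethyl member's backwards.

From B3LYP/def2-SVP to B3LYP-D3(BJ)/def2-SVP, -11.8 kcal/mol is the shift of the cyanomethyl member's reaction energy and -11.5 kcal/mol that of the oxazol-2-yl member's; that takes the difference from +4.9 kcal/mol to +5.2 kcal/mol: a change of 0.3 kcal/mol.

From 621 reactions of this class 1,131 pairs were formed and counted: by size, reaction energies shift by 10.1 kcal/mol in the median and differences change by 0.9 kcal/mol; eight in ten differences change by no more than 1.9 kcal/mol; a lower member is named at B3LYP/def2-SVP in 879 pairs; at B3LYP-D3(BJ)/def2-SVP that member stays lower in 792, gives way in 6, and the call is too close in 81; this pair was itself counted.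

In the case of one more pair from this class, the difference at B3LYP-D3(BJ)/def2-SVP can be put equal to the one at B3LYP/def2-SVP, a rule that is off by 1.9 kcal/mol or less eight times out of ten; the lower member stays the lower in 792 of 879 pairs that can be ranked; single reaction energies are shifted at least twice as much, 10.1 kcal/mol against 0.9 kcal/mol in the median; what is measured is the change of level, not the error of either level.

The rule, applied to this pair, misses by 0.3 kcal/mol, within the 1.9 kcal/mol allowed; at B3LYP/def2-SVP as at B3LYP-D3(BJ)/def2-SVP, the lower reaction energy belongs to the cyanomethyl member.

How often such an estimate holds was counted on some computed cases of the class; for further cases it may hold less often.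

The reaction energies are better taken from ωB97M-V/def2-TZVP, which on the same geometries gives -59.6 kcal/mol for the cyanomethyl member and -56.3 kcal/mol for the oxazol-2-yl member.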